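What happens, bond by bond, in the step `Cl[C:5]#[N+:6][O-:8].C[C:4](C)=[N:1]C1CC1>>C[C:4]1(C)[O:8][N:6]=[C:5](Cl)[N:1]1C1CC1`, and what does it cost?

Let us begin with the frontier orbitals, and for those the two molecules need names: partner A is `[O-:8][N+:6]#[C:5]Cl`, which bears C5, N6 and O8, and partner B is `C[C:4](C)=[N:1]C1CC1`, which bears N1 and C4. In the calculation, partner A has the HOMO of partner A at -7.2 eV at B3LYP-D3(BJ)/def2-SVP and the LUMO of partner A at -0.4 eV at B3LYP-D3(BJ)/def2-SVP. Partner B has the HOMO of partner B at -6.5 eV at B3LYP-D3(BJ)/def2-SVP and the LUMO of partner B at 0.1 eV at B3LYP-D3(BJ)/def2-SVP. Which occupied orbital lies closer to which empty one? The gap from the HOMO of partner B to the LUMO of partner A at B3LYP-D3(BJ)/def2-SVP, 6.1 eV, is smaller than the gap from the HOMO of partner A to the LUMO of partner B at B3LYP-D3(BJ)/def2-SVP, 7.3 eV. Keep that pairing in mind while we read the structures.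

In partner A, C5 carries the chlorine and a triple bond to N6; N6 carries a formal positive charge and O8 a formal negative one. In partner B, C4 carries two methyl groups and a double bond to N1, and N1 carries the cyclopropyl group. The step drawn here, read from left to right, is a 1,3-dipolar cycloaddition of a nitrile oxide to an imine. Two bonds have to form, C5-N1 and O8-C4. The product, `C[C:4]1(C)[O:8][N:6]=[C:5](Cl)[N:1]1C1CC1`, has a five-membered ring. C5-N6 is drawn triple in partner A and double in the product, and N1-C4 drops to a single bond.

Three questions are open. How long are the new bonds at the transition state, how far has each come, and which way does charge move?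

The reacting atoms there form a ring of five atoms. The optimised saddle point has 2.08 Å for C5-N1 and 2.68 Å for O8-C4 at the transition state. The finished ring has C5-N1 at 1.38 Å at the product end of the path and O8-C4 at 1.44 Å.

For the progress of the bonds we need a convention: charges are IAO charges and bond orders are Wiberg bond orders in the IAO basis, at B3LYP-D3(BJ)/def2-SVP. The saddle point shows a bond order of 0.28 for C5-N1 at the transition state and a bond order of 0.10 for O8-C4. C5-N1 has made 25% of its change in bond order, and O8-C4 has made 10% of its change in bond order. Among the bonds already present in the partners, the same structure has a bond order of 2.07 for C5-N6, a bond order of 1.70 for N1-C4 and a bond order of 1.36 for O8-N6. Where does that place the saddle point on the path? The two forming bonds have made 18% of their change in bond order on average. This is an early transition state.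

Which way has charge moved by then? Partner B has given up 0.16 e of charge at the transition state, and partner A has taken up 0.16 e of charge at the transition state.

Now the energies. What follows is free energy (harmonic, 1 atm) at ωB97M-V/def2-TZVP on geometries from B3LYP-D3(BJ)/def2-SVP in the gas phase, with each barrier counted from the complex of the two partners, wherever nothing else is named. How high is the climb? The calculation gives a 14.8 kcal/mol barrier in free energy (harmonic, 1 atm) above the complex of the two partners at ωB97M-V/def2-TZVP//B3LYP-D3(BJ)/def2-SVP in the gas phase.

What does it cost, in electronic energy, to bend each partner into shape? The electronic distortion energy of partner B at B3LYP-D3(BJ)/def2-SVP in the gas phase, 2.8 kcal/mol, is smaller than that of partner A, 13.6 kcal/mol. The balance against the attraction between them comes next. The 13.6 kcal/mol of electronic energy to distort partner A, the 2.8 kcal/mol of electronic energy to distort partner B and the electronic interaction energy of -14.4 kcal/mol between them add up to the barrier of 2.0 kcal/mol in electronic energy above the separated molecules at B3LYP-D3(BJ)/def2-SVP in the gas phase.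

And where does the step end? The path closes with a reaction energy of -44.0 kcal/mol in free energy (harmonic, 1 atm) between the minima at the two ends of the path at ωB97M-V/def2-TZVP//B3LYP-D3(BJ)/def2-SVP in the gas phase.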